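The bonds to make and to break can be read straight off the drawing: `Fc1ccccc1-c1ccc[n:4][c:9]1[N:3]=[N+:6]=[N-:2]>>Fc1ccccc1-c1ccc[n:4]2[n:2][n:6][n:3][c:9]12`. As drawn, from left to right, this step is an azide-tetrazole ring closure.

One bond has to be made, N4-N2, and the drawing breaks none. The starting material is a pyridine with substituents on two neighbouring ring carbons. C9, the ring carbon right next to the ring nitrogen N4, carries the azide group through N3, and the chain runs on from N3 to N6 to the end nitrogen N2. N6 is drawn with a formal plus charge and N2 with a formal minus charge. The other substituent stands on the second ring neighbour of C9: a phenyl ring with a fluorine on the carbon next to the link between the two rings. N4 carries no hydrogen and no substituent, just its two ring neighbours, and N2 has N6 as its one neighbour.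

The new bond N4-N2 closes a ring. The product is a fused bicycle: the six-membered ring of the pyridine shares N4 and C9 with a five-membered ring made up of N4, N2, N6, N3 and C9, four nitrogens and one carbon. N4 now has three ring bonds, and N2 has two neighbours. The product is drawn with no formal charges. C9-N3, drawn single in the azide, gains double-bond character in the new ring. The two sides are isomers, with one molecule on each and the same atoms.

All energies are electronic energies in the gas phase; by reaction energy is meant the difference between the reactant and the product, each at its lowest located minimum; both levels are run on one set of geometries, from B3LYP-D3(BJ)/def2-SVP. From B3LYP/def2-SVP to B3LYP-D3(BJ)/def2-SVP this step's reaction energy goes from -0.8 kcal/mol to -1.3 kcal/mol; the shift is -0.5 kcal/mol. In this class, with 401 steps counted, the shift has its median at -0.8 kcal/mol; -1.2 kcal/mol to -0.3 kcal/mol holds eight of ten; this step, one of those counted, lies inside that span. As to a further step of the class, take 0.8 kcal/mol off the value at B3LYP/def2-SVP, and the result estimates its reaction energy at B3LYP-D3(BJ)/def2-SVP; the margin is 0.5 kcal/mol, as far as that span reaches from the median; the margin is on the shift between the two levels alone, not on how accurate either level is. For this step the rule yields -0.8 kcal/mol less 0.8 kcal/mol, that is -1.6 kcal/mol; the calculation at B3LYP-D3(BJ)/def2-SVP has -1.3 kcal/mol; 0.3 kcal/mol apart, inside the margin.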